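The changing bonds are read from this step: `O=c1c2ccccc2n2c3c(c4ccccc4n12)[C:6](=[O:3])CC3.[RuH:1]<-1<-2<-3<-4<-5<-6([O]CC[NH:5]6C)<-[cH]6[cH]1[cH]2[cH]5[cH]3[cH]46>>O=c1c2ccccc2n2c3c(c4ccccc4n12)[C@@H:6]([OH:3])CC3.[Ru:1]<-1<-2<-3<-4<-56([N:5](C)CC[O]6)<-[cH]6[cH]1[cH]2[cH]5[cH]3[cH]46`. As drawn, C6-H1 and O3-H5 form, and Ru1-H1 and N5-H5 break. As drawn, the step is a transfer of two hydrogens, one from ruthenium and one from nitrogen, to a carbonyl group. An arrow in the drawing shows a ligand atom that lends electrons to the metal, and neighbouring carbons with arrows are held side-on as one unit. The neural network potential OrbMol v2 yielded both energies and geometries. At the start Ru1 holds benzene and an amino alkoxide. The hydride H1 sits on Ru1, the proton H5 sits on N5, and the ketone carbon C6 carries O3 within a five-membered ring fused to the heteroaromatic system. The two molecules lie together as one complex at the start and at the end.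

The forecaster was given the drawing, the kind of step, the method and a note on the starting form, but no number. The forecaster judged H1 strongly hydridic, the metal being pushed electron-rich by the alkoxide oxygen and the amine, and it reasoned that coordination made H5 acidic. It expected a single concerted outer-sphere step in which the carbonyl stayed off the metal and H1 reached C6 slightly ahead of H5 reaching O3. The forecaster reasoned that the electron-rich fused ring made C6 a weaker electrophile and added a little to the barrier, while the five-membered ring left C6 fairly exposed. It expected an attraction between the aromatic ring on C6 and the benzene ligand at the transition state, with further help from the hydrogen bond from N5 to O3, and it judged the barrier modest, counted from a start that probably already held the ketone by a hydrogen bond. It judged the step mildly uphill, the loss of carbonyl conjugation and the cost of unsaturation outweighing donation from nitrogen and oxygen and the hydrogen-bonded alcohol. It reasoned that such a step gave a somewhat central saddle point, with Ru1-H1 partly stretched and C6-H1 still well open.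

OrbMol v2 approximates ωB97M-V/def2-TZVPD; a small network taught at this level on like steps corrected the electronic energies. The electronic energies include no zero-point energy, while a hydrogen moves in this step. The zero is the first minimum, with gas-phase electronic energy. The calculation places a saddle point 20.9 kcal/mol above the start. One conformer and arrangement of the partners was followed, and a lower one is not ruled out. The forecast of 8.0 kcal/mol for the barrier proved 12.9 kcal/mol too low. The end lies 11.6 kcal/mol above the start, and the guess for end minus start, 4.0 kcal/mol, ended up 7.6 kcal/mol too low. The profile adds 9.3 kcal/mol for the reverse step.

At the transition state the hydride lies nearer to carbon than to the metal but still bridges both, and the proton is on the move. C6-H1 stands at 1.19 Å in the transition state, and Ru1-H1 reads 1.99 Å in the transition structure. For C6-H1 at the saddle the forecast came to 1.60 Å, 0.41 Å too long, and the guess for Ru1-H1 at the saddle point, 1.75 Å, ended up 0.24 Å too short. O3-H5 is 1.34 Å in the transition structure, and N5-H5 reads 1.17 Å at the transition state. The angle Ru1-H1-C6 is 153° in the transition state, and the angle N5-H5-O3 measures 172° in the transition structure. Ru1-N5 is 2.11 Å in the transition structure, and O3-C6 is 1.33 Å at the transition state. In the arrangement computed, the aromatic ring on C6 faces the ring ligand of Ru1. No bond lengths are given for the start and the end, as too few were checked. The path runs through to the alcohol, and it is less sure that no ion pair, with the hydride alone moved, lies on the way behind a saddle point of its own.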